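`COC(=O)C[NH2+:5][BH3-:4].C[C:6](CF)=[O:1]`

A bench chemist reads the structures before any numbers. N5 carries H5, a second hydrogen, B4, and a methylene group that leads on to a methyl ester. N5 is drawn with a plus and B4 with a minus. B4 carries H4 and two other hydrogens. On the other molecule, C6 is a ketone carbon with a methyl group, a fluoromethyl group and a double bond to O1.

The step as drawn is `COC(=O)C[NH2+:5][BH3-:4].C[C:6](CF)=[O:1]>>COC(=O)C[NH:5][BH2:4].C[C@H:6](CF)[OH:1]`.

As drawn, from left to right, this step is a transfer of two hydrogens from an amine borane to a carbonyl group.

Two bonds form, H5-O1 and H4-C6, and two break, H5-N5 and B4-H4. C6-O1 drops to a single bond. On the right, N5 keeps its methylene group and one hydrogen and stays joined to B4, which keeps two hydrogens, and both signs are gone from the drawing. C6 now carries a methyl group, a fluoromethyl group, the former H4 and O1, four different groups, and the drawing gives it one configuration. The ester group stands in the same place on both sides.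

The path runs in one stage. Unless something else is named, an energy here is an electronic energy at B3LYP-D3(BJ)/def2-SVP in the gas phase and a barrier is counted from the complex of the two partners. The bond orders are of Wiberg's kind, in the IAO basis and the charges are IAO charges.

Where on the path does the transition state lie? The transition state lies at 36% of the stretch of the path in which the bonds change.

How far have the four bonds moved at that point? The four forming and breaking bonds have made 38% of their change in bond order at the transition state, on average: by that measure (under 40% early, over 60% late) it is early; where it lies on the way, in per cent of the stretch, is another measure.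

The atoms to watch there are H5 and H4, with their old partners N5 and B4 and their new partners O1 and C6. 36% of the way along the stretch of the path in which the bonds change, the electronic energy at B3LYP-D3(BJ)/def2-SVP in the gas phase lies 13.6 kcal/mol above the complex of the two partners; H5-O1 measures 1.36 Å (bond order 0.30), H4-C6 measures 1.39 Å (0.41), H5-N5 measures 1.15 Å (0.58), B4-H4 measures 1.37 Å (0.52).

How does H5-N5 stand against H4-C6 and B4-H4 at the transition state? H4-C6 is further along than H5-N5 at the transition state, and at the transition state, H5-N5 is less advanced than B4-H4.

How high is the barrier for this step? The calculation gives a 13.6 kcal/mol barrier above the complex of the two partners, in electronic energy at B3LYP-D3(BJ)/def2-SVP in the gas phase. Beside it stands a 16.7 kcal/mol barrier above the complex of the two partners, in electronic energy at ωB97M-V/def2-TZVP//B3LYP-D3(BJ)/def2-SVP in the gas phase.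

Now back to H5 and H4, at the close of the stretch, with the same four bonds in view. 100% of the way along the stretch of the path in which the bonds change, the electronic energy at B3LYP-D3(BJ)/def2-SVP in the gas phase lies 6.9 kcal/mol below the complex of the two partners; H5-O1 measures 0.97 Å (bond order 0.82), H4-C6 measures 1.11 Å (0.86), H5-N5 measures 1.99 Å (0.06), B4-H4 measures 1.88 Å (0.07).

From the point at 100% of that stretch the energy has 8.8 kcal/mol yet to fall to the minimum at the product end of the path. Over the whole step the energy balance comes out as a reaction energy of -15.7 kcal/mol between the minima at the two ends of the path, in electronic energy at B3LYP-D3(BJ)/def2-SVP in the gas phase.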